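Notes to self on the allyl shift in `C=CCOc1ccccc1C(F)(F)F`, forecast against calculation. The forecaster could see the two drawn structures, the list of bonds that change, the level and the medium. It could see no energy, no length and no bond order. The labelled reaction is `FC(F)(F)[c:5]1[c:4]([O:3][CH2:1][CH:9]=[CH2:11])[cH:2][cH:12][cH:10][cH:13]1>>FC(F)(F)[C@@:5]1([CH2:11][CH:9]=[CH2:1])[C:4](=[O:3])[CH:2]=[CH:12][CH:10]=[CH:13]1`.

What the drawing says. The allyl group hangs on the ether oxygen O3 through C1. C5 is the ring carbon next to C4, and it carries the trifluoromethyl group. O3-C1 breaks and C5-C11 forms. C4-O3 rises to a double bond, and in the allyl part C1-C9 rises to a double bond while C9-C11 drops to a single bond. In the product `[CH2:1]=[CH:9][CH2:11][C@@:5]1(C(F)(F)F)[CH:13]=[CH:10][CH:12]=[CH:2][C:4]1=[O:3]` C5 has four carbon neighbours and no hydrogen. At the saddle point O3, C1, C9, C11, C5 and C4 make up a six-membered ring in a chair shape.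

Now the forecaster's reasoning, cut down. The forecaster pictured one cyclic shift in which both bonds change in a single pass. It reasoned that the ring gives up its special stabilisation and that the product could not get it back by moving a hydrogen. The step should therefore cost energy, and the forecaster argued that this would push the saddle point toward the product side. On the lengths, it expected C5-C11 to be somewhat compressed and O3-C1 somewhat stretched relative to an ordinary chair of this type. For the barrier the forecaster thought the trifluoromethyl group on C5 would get in the way of C11 and would pull electron density from C5. Both effects should put the barrier above that of the ether without the substituent. For the position the forecaster judged that both bonds would be roughly midway, so its guess was central.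

On to the optimised saddle point, which has a single imaginary frequency of 351i cm-1. The new carbon-carbon contact comes out with C5-C11 measuring 2.23 Å at the transition state. The forecast of 2.15 Å for C5-C11 is 0.08 Å shorter than the calculated value and counts as a hit. The ether bond comes next, with O3-C1 measuring 2.15 Å. For this length, the forecast of 2.00 Å for O3-C1 is 0.15 Å shorter than the calculated value and counts as a hit.

How far along is each bond? A convention to keep in mind: the charges are IAO charges and the bond orders are of Wiberg's kind, in the IAO basis, at B3LYP-D3(BJ)/def2-SVP. By that count C5-C11 has covered 38% of the way to its product bond order at the transition state, and O3-C1 has covered 71% of the way to its product bond order. Against the guess that both bonds would be roughly midway, O3-C1 is further along and C5-C11 less far. Worth noting too that on average the two forming and breaking bonds stand at 54% of their change in bond order. As to where the saddle point sits on the path, the blind forecast that the transition state would be central holds: the transition state is central.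

Energies come at the end. Convention for these: energies are given in electronic energy at ωB97M-V/def2-TZVP//B3LYP-D3(BJ)/def2-SVP in the gas phase, unless something else is named, and a barrier is counted from the minimum at the reactant end of the path. The product end lies at a reaction energy of 12.7 kcal/mol in electronic energy between the minima at the two ends of the path at ωB97M-V/def2-TZVP//B3LYP-D3(BJ)/def2-SVP in the gas phase. The geometry level itself yields a 34.7 kcal/mol barrier in electronic energy above the minimum at the reactant end of the path at B3LYP-D3(BJ)/def2-SVP in the gas phase. The climb I want to remember is a 41.4 kcal/mol barrier in electronic energy above the minimum at the reactant end of the path at ωB97M-V/def2-TZVP//B3LYP-D3(BJ)/def2-SVP in the gas phase. The blind forecast of 34.0 kcal/mol for the barrier in electronic energy above the minimum at the reactant end of the path at ωB97M-V/def2-TZVP//B3LYP-D3(BJ)/def2-SVP in the gas phase lies 7.4 kcal/mol under the calculated value.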